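Which bonds have to be made and which have to be broken to get from the left side to the right side of `C[C:1](C)=[C:3]=O.CC(=O)[C:7]#[CH:9]>>CC(=O)[C:7]1=[CH:9][C:1](C)(C)[C:3]1=O`?

The bonds to make are C1-C9 and C3-C7, and each joins a carbon of one molecule to a carbon of the other. As drawn, from left to right, this step is a [2+2] cycloaddition of a ketene with an alkyne to a cyclobutenone.

Take the left side. The ketene `C[C:1](C)=[C:3]=O` carries two methyl groups on C1, and its central carbon, C3, is double-bonded both to C1 and to an oxygen. The alkyne `[CH:9]#[C:7]C(C)=O` has a triple bond between C7 and C9, with an acetyl group on C7 and a hydrogen on C9.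

Now the right side. The drawing marks no bond as broken outright. Instead, C1-C3 drops to a single bond and C7-C9 drops to a double bond. The product `CC(=O)[C:7]1=[CH:9][C:1](C)(C)[C:3]1=O` has a four-membered ring of C1, C3, C7 and C9, in which C1 is bonded to C9 and C3 is bonded to C7. Its two carbonyl groups, the ring one at C3 and the acetyl one on C7, stand on neighbouring atoms.

Only the level of the energy changes: the geometries are those of B3LYP-D3(BJ)/def2-SVP; reaction energies are differences between the separate, relaxed molecules of the two sides; electronic energies in the gas phase are used throughout.

At B3LYP/def2-SVP this step's reaction energy is -42.5 kcal/mol; at B3LYP-D3(BJ)/def2-SVP it is -48.5 kcal/mol: the reaction energy shifts by -6.0 kcal/mol.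

Over 76 counted steps of this class, the shift has a median of -5.5 kcal/mol, eight of ten from -7.5 kcal/mol to -4.1 kcal/mol; this step, one of those counted, lies inside that span.

With a further step of this class in hand, take 5.5 kcal/mol off its reaction energy at B3LYP/def2-SVP to estimate the one at B3LYP-D3(BJ)/def2-SVP, with a margin of 2.0 kcal/mol, as far as that span reaches from the median; the margin tells how well the one level can stand in for the other in this class, not how accurate either is.

Worked on this step, -42.5 kcal/mol less 5.5 kcal/mol makes -48.0 kcal/mol, against -48.5 kcal/mol at B3LYP-D3(BJ)/def2-SVP, a gap of 0.5 kcal/mol, inside the margin.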